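In `CC([C:3](N)=[O:8])[CH:6]([NH2:7])[CH2:4]O>>[H]/[N:7]=[CH:6]/C(C)[C:3](N)([OH:8])[CH2:4]O`, an amide carbon and an amine-bearing carbon, one carbon apart in a single open-chain molecule, are the reacting centres. A class here gathers steps in which the same bonds change; in this step a carbon-carbon bond forms, a hydrogen-oxygen bond forms, a carbon-carbon bond breaks, a hydrogen-nitrogen bond breaks, a carbon-nitrogen single bond becomes a double bond and a carbon-oxygen double bond becomes a single bond; its fellow members are steps that start from one molecule, from a public data set, recomputed here. Of a structure only the changing bonds, and which of them have an atom in common, decide on membership; 10 non-hydrogen atoms is the largest member's size. The backbone of the reactant runs from the amide carbon C3 through a methine carbon bearing a methyl group to C6. C3 carries the carbonyl oxygen O8 and an amino group. C6 carries one hydrogen, the amino nitrogen N7 and the methylene carbon C4, which bears a hydroxyl group. N7 holds two hydrogens, and H7 is the one that changes partner. The C6-C4 bond breaks and the C4-C3 bond forms, which carries the hydroxymethyl group from C6 to C3. The N7-H7 bond breaks and the O8-H7 bond forms, which carries H7 from nitrogen to oxygen. C6-N7 rises to a double bond and C3-O8 drops to a single bond. At the saddle point the reacting atoms C3, O8, H7, N7, C6 and C4 form a ring of six atoms. The product has an imine unit at C6 and N7, each of these atoms bearing one hydrogen, and C3 now bears hydroxyl, amino and hydroxymethyl groups. Geometries from B3LYP-D3(BJ)/def2-SVP; on them electronic energies in the gas phase, barriers from the minimum at the reactant end of the path. 75.5 kcal/mol at B3LYP/def2-SVP, 74.3 kcal/mol at B3LYP-D3(BJ)/def2-SVP: this step's barrier moves by -1.2 kcal/mol between the two. Its class, 60 steps computed alike, has a median of -0.8 kcal/mol for that change, with eight of ten from -2.0 kcal/mol to +0.3 kcal/mol: this step lies inside that span. A median move of -0.8 kcal/mol against an allowance of 1.2 kcal/mol: on a next step of this class computed alike the median settles little; the barrier at B3LYP/def2-SVP with the median added came within that allowance of the barrier at B3LYP-D3(BJ)/def2-SVP in eight of ten or more of these steps. Taken as it is, this step's barrier at B3LYP/def2-SVP misses the one at B3LYP-D3(BJ)/def2-SVP by 1.2 kcal/mol; the sum with the median, 74.7 kcal/mol, is 0.4 kcal/mol off, within the allowance. This step belongs to the 60 steps counted.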